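The bond that has to break in `CCO[C@@H:9]1[C:1](=O)[C:3](OC)=[C:4]1OC>>CCO/[CH:9]=[C:4](\OC)[C:3](OC)=[C:1]=O` is C1-C9. No new bond between separate atoms has to be made. The reactant is a four-membered ring of carbon atoms. C1 is the carbonyl carbon, C9 carries an ethoxy group and a hydrogen, and C3 and C4, joined by the ring double bond, each carry a methoxy group. Reading across to the product, C1-C3 rises to a double bond, C4-C9 rises to a double bond and C3-C4 drops to a single bond. C1 then stands doubly bonded to both C3 and its oxygen, and C9 stands at the end of an open chain.

The step drawn here, read from left to right, is an electrocyclic ring opening of a cyclobutenone to a vinylketene.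

The drawing leaves several questions open. How far does C1-C9 stretch on the way to the saddle point? How much of its bond order is gone there, and where do the neighbouring ring bonds stand at that point? Does charge shift on either end of the breaking bond? How high is the climb, and where does the step end?

The optimised structures have C1-C9 measuring 1.58 Å at the reactant end of the path and C1-C9 measuring 2.22 Å at the transition state. Bond orders are Wiberg bond orders in the IAO basis and charges are IAO charges, at B3LYP-D3(BJ)/def2-SVP. C1-C9 has made 67% of its change in bond order at the transition state, and the saddle point carries a C1-C9 bond order of 0.32. Around the ring, the saddle point also shows a C1-C3 bond order of 1.36, a C4-C9 bond order of 1.29 and a C3-C4 bond order of 1.23. This is a late transition state.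

What of the two ends of the breaking bond? C1 carries a charge of 0.30 e on C1 at the reactant end of the path and a charge of 0.30 e on C1 at the transition state. C9 carries a charge of 0.04 e on C9 at the reactant end of the path and a charge of -0.01 e on C9 at the transition state.

That leaves the energy of the step. The setting, unless another is named: free energy (low modes after Grimme, 1 atm), ωB97M-V/def2-TZVP//B3LYP-D3(BJ)/def2-SVP, the gas phase, with a barrier measured from the minimum at the reactant end of the path. With the saddle point and the minima on both sides kept as optimised at B3LYP-D3(BJ)/def2-SVP, the barrier in free energy (low modes after Grimme, 1 atm) above the minimum at the reactant end of the path in the gas phase comes to 22.3 kcal/mol at B3LYP-D3(BJ)/def2-SVP, 22.6 kcal/mol at B3LYP-D3(BJ)/6-31G(d), 21.3 kcal/mol at B3LYP-D3(BJ)/def2-TZVP, 26.1 kcal/mol at M06-2X/6-311+G(d,p) and 27.3 kcal/mol at ωB97M-V/def2-TZVP.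

How does the height respond to a continuum medium? The barrier, counted from the reactant at its lowest located minimum, rises by 1.2 kcal/mol on the way from the gas phase into the SMD (solvation model based on density) continuum model of acetonitrile, at B3LYP-D3(BJ)/def2-SVP, in electronic energy. With the second continuum treatment, the barrier, counted from the reactant at its lowest located minimum, moves by 0.9 kcal/mol on the way from the gas phase into a conductor-like polarizable continuum model of acetonitrile, at B3LYP-D3(BJ)/def2-SVP, in electronic energy: the two values count as about the same.

The step ends at `CCO/C=C(\OC)C(=C=O)OC`, with a 17.5 kcal/mol reaction energy between the minima at the two ends of the path, in free energy (low modes after Grimme, 1 atm) at ωB97M-V/def2-TZVP//B3LYP-D3(BJ)/def2-SVP in the gas phase.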